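The drawing `C[N+:4]([C-:5](c1cccc(Cl)c1)[CH:6]=[CH2:7])=[CH2:3]>>C[N:4]1[C:5](c2cccc(Cl)c2)=[CH:6][CH2:7][CH2:3]1` puts a methyl group on N4 and a phenyl group bearing chlorine at a meta position on C5, and these are the two substituents other than hydrogen on the reacting atoms. The reactant `[CH2:7]=[CH:6][C-:5](c1cccc(Cl)c1)[N+:4](=[CH2:3])C` is neutral overall, with a formal positive charge on N4 and a formal negative charge on C5, and the product is `CN1CCC=C1c1cccc(Cl)c1`. The step drawn here, read from left to right, is a 1,5-electrocyclisation of a C-vinyl azomethine ylide.

Read along its backbone, the reactant is a chain of five heavy atoms: C3, N4, C5, C6, C7. C3 is a methylene end, doubly bonded to N4. C7 is the other methylene end, doubly bonded to C6. C6 carries one hydrogen and is joined to C5 by a single bond. C5 therefore stands between the nitrogen and the vinyl group, and it bears the aryl group as well. The methyl group and the aryl group lie outside the chain, and they stay on N4 and C5 in the product.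

The one new bond of the step is C3-C7, which forms between the two methylene ends. The chain thus closes on itself, and a five-membered ring results, running N4, C5, C6, C7, C3 and back to N4. No bond breaks as drawn, and no hydrogen moves. Three other bonds change their order. N4-C3 drops to a single bond. C6-C7 drops to a single bond. C5-C6 rises to a double bond. In the product, the aryl group and N4 are therefore both attached to the same carbon of that double bond, and C6 keeps its one hydrogen. C3 and C7 each keep two hydrogens and become methylene groups of the ring. N4 ends up bonded to three carbons: the methyl carbon, C3 and C5. The formal charges of the reactant are gone, and the product as drawn carries none.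

A bond's progress is the share made of its change in Wiberg bond order from end to end of the path; the energies, electronic, in the gas phase, at B3LYP-D3(BJ)/def2-SVP, count from the minimum at the reactant end of the path. The step has a barrier of 8.3 kcal/mol and a reaction energy of -40.7 kcal/mol. The saddle point has C3-C7 at 2.45 Å (bond order 0.41). 31%: so far the forming bond has come at the saddle point; over 95 steps of the class, computed alike, the median is 31%, and the middle eight tenths run from 30% to 33%: this step lies at that median. Up to a reaction energy of -40.9 kcal/mol, their median, these steps make up the more downhill half, with saddle points at a median of 31%; the other half at 32%: within a point of each other: in this class the two halves do not part; this step is of the less downhill half. Its class beside two others computed alike, in the order of their median reaction energies; each gives that median and the median of how far the bonds have come at the saddle points: this step's class, 95 steps: -40.9 kcal/mol, 31%; a 1,3-dipolar cycloaddition of a nitrile oxide to an alkene, 1,479 steps: -34.6 kcal/mol, 26%; a 1,3-shift of a silyl group from nitrogen to oxygen, 90 steps: +4.7 kcal/mol, 50%. Within 2 points of the median of this step's class: there lie eight of ten or more of its steps, and so much a next step of the class has to allow for. At the more reliable ωB97M-V/def2-TZVP the median reaction energy for the 1,3-dipolar cycloaddition of a nitrile oxide to an alkene would be about -45 kcal/mol in place of -34.6 kcal/mol.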